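I start with the reactant, `C=[C:5]([OH:9])[CH:7](N)[C:2](=O)O`, and read what sits where. C5 is an alkene carbon. It carries the hydroxyl oxygen O9 and a terminal methylene group. C7 is the neighbour of C5. It bears the amino group, one hydrogen and the carboxyl carbon C2. So the carboxylic acid group and the hydroxyl group stand on adjacent carbons.

Now the products. One is `C=[C:5]=[CH:7]N`, the other `O=[C:2](O)[OH:9]`. I go through the bonds one at a time. C7-C2 breaks, so the carboxyl carbon leaves C7. C5-O9 breaks, so the hydroxyl group leaves C5. C2-O9 forms, and that puts the hydroxyl group on the departing carboxyl carbon. C7-C5 rises to a double bond. C5 already has its double bond to the methylene carbon, so it ends up with two double bonds.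

I commit to the shape. The reacting atoms are C2, O9, C5 and C7. At the saddle point they form a ring of four atoms.

Next I need an energy, and an energy needs a convention. Here it is: what follows is electronic energy at B3LYP-D3(BJ)/def2-SVP in the gas phase wherever nothing else is named, with each barrier counted from the minimum at the reactant end of the path. The saddle point and the minima on both sides were optimised at that level. Each further level is a single point on those geometries.

What is open? How high is the barrier at the geometry's own level? What do the other three levels give for the same saddle point? How do the reaction energies come out? By how much does each level shift the barrier?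

Barriers come before anything else. For this four-atom exchange, on the geometries optimised at B3LYP-D3(BJ)/def2-SVP, the saddle point's and those of the minima on both sides, the barrier in electronic energy above the minimum at the reactant end of the path in the gas phase comes to 83.1 kcal/mol at B3LYP-D3(BJ)/def2-SVP, 83.0 kcal/mol at B3LYP/def2-SVP, 86.1 kcal/mol at M06-2X/def2-TZVP and 84.0 kcal/mol at ωB97M-V/def2-TZVP.

Then the reaction energies, level by level. At the geometry's own level the calculation finds a reaction energy in electronic energy between the minima at the two ends of the path at B3LYP-D3(BJ)/def2-SVP in the gas phase that comes to 18.0 kcal/mol. With the next level in line I get a reaction energy in electronic energy between the minima at the two ends of the path at B3LYP/def2-SVP//B3LYP-D3(BJ)/def2-SVP in the gas phase that comes to 16.3 kcal/mol. The third level yields a reaction energy in electronic energy between the minima at the two ends of the path at M06-2X/def2-TZVP//B3LYP-D3(BJ)/def2-SVP in the gas phase that comes to 19.6 kcal/mol. The fourth has a reaction energy in electronic energy between the minima at the two ends of the path at ωB97M-V/def2-TZVP//B3LYP-D3(BJ)/def2-SVP in the gas phase that comes to 20.8 kcal/mol.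

Now the shifts, in the same order of levels. Going from B3LYP-D3(BJ)/def2-SVP to B3LYP/def2-SVP//B3LYP-D3(BJ)/def2-SVP, in electronic energy in the gas phase, moves the barrier, counted from the minimum at the reactant end of the path, by 0.0 kcal/mol, which counts as about the same. Going from B3LYP-D3(BJ)/def2-SVP to M06-2X/def2-TZVP//B3LYP-D3(BJ)/def2-SVP, in electronic energy in the gas phase, raises the barrier, counted from the minimum at the reactant end of the path, by 3.0 kcal/mol. Going from B3LYP-D3(BJ)/def2-SVP to ωB97M-V/def2-TZVP//B3LYP-D3(BJ)/def2-SVP, in electronic energy in the gas phase, moves the barrier, counted from the minimum at the reactant end of the path, by 0.9 kcal/mol, which counts as about the same.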